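Question: for the ring closure `N#[N+][C:8](=C[O-])[C:6]#[N:3]>>[N-]=N[C@:8]1(C=O)[N+:3]#[C:6]1`, describe the course of the reaction along its path, locate the transition state and give the barrier.

Answer. Begin at the reactant end, with every bond still as drawn in `N#[N+][C:8](=C[O-])[C:6]#[N:3]`. The carbon C8 is the centre of the molecule. It carries three groups: the diazonium group, the cyano group made of C6 and N3, and a double bond to the carbon that bears the negatively charged oxygen. N3 is the terminal atom of the cyano group, joined to C6 alone. It has no bond to C8.

In the product `[N-]=N[C@:8]1(C=O)[N+:3]#[C:6]1` this has changed. N3 is now bonded to C8 as well as to C6, so C8, C6 and N3 make up a ring of three atoms. N3 carries the positive formal charge there, the outer nitrogen of the former diazonium group carries the negative one, and the enolate end is drawn as an aldehyde group. As drawn, a single new bond is needed: N3-C8 forms. No bond of the drawing is broken. The reacting atoms at the transition state are the three atoms of the new ring.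

Three questions are open. How does the distance between N3 and C8 develop along the path? Where on the path does the transition state lie? How high is the barrier?

Two conventions are needed for the answer. On the electronic quantities, the charges are IAO charges and the bond orders are of Wiberg's kind, in the IAO basis. On the energies, what follows is electronic energy at B3LYP-D3(BJ)/def2-SVP in the gas phase wherever nothing else is named, with each barrier counted from the minimum at the reactant end of the path.

Now follow the path, and keep the eye on the gap between the cyano nitrogen and the central carbon. Near the start of the stretch, the calculation gives that at 8% of the stretch of the path in which the bonds change the electronic energy at B3LYP-D3(BJ)/def2-SVP in the gas phase is 57.3 kcal/mol above the minimum at the reactant end of the path, with N3-C8 at 2.08 Å (bond order 0.13).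

Where does the top of the path come? According to the calculation, the transition state comes at 39% of the stretch of the path in which the bonds change. The point to look at there is again the closing side of the three-membered ring: at 39% of the stretch of the path in which the bonds change the electronic energy at B3LYP-D3(BJ)/def2-SVP in the gas phase is 62.2 kcal/mol above the minimum at the reactant end of the path, with N3-C8 at 1.90 Å (bond order 0.35). How is this position to be classed? Judged by how far the bond changes have come, the transition state is early.

How far along is the new bond when its own change is at the midpoint? The calculation finds that N3-C8 reaches half of its change at 49% of the stretch of the path in which the bonds change. Does the path show any subdivision? As the calculation has it, the path has a single stage.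

The height of the top is the next quantity. The calculation gives a barrier of 62.2 kcal/mol in electronic energy above the minimum at the reactant end of the path at B3LYP-D3(BJ)/def2-SVP in the gas phase. On the same geometries, the second method gives a barrier of 59.3 kcal/mol in electronic energy above the minimum at the reactant end of the path at ωB97M-V/def2-TZVP//B3LYP-D3(BJ)/def2-SVP in the gas phase.

What remains is the product end of the stretch, where the ring of C8, C6 and N3 is to be inspected once again through its new side. The calculation shows that at 96% of the stretch of the path in which the bonds change the electronic energy at B3LYP-D3(BJ)/def2-SVP in the gas phase is 54.6 kcal/mol above the minimum at the reactant end of the path, with N3-C8 at 1.55 Å (bond order 0.74).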